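Begin at the reactant end of the path, before any bond has started to change, and keep your eye on the drawing: `Clc1ccc([C:10]2=[CH:8][CH2:1][CH:7]=[CH:5][CH2:9]2)cc1>>Clc1ccc(-[c:10]2[cH:8][cH:1][cH:7][cH:5][cH:9]2)cc1.[H][H]`. The step drawn here, read from left to right, is a loss of dihydrogen from a cyclohexa-1,4-diene to an arene.

What do you have on the left? One molecule, `Clc1ccc(C2=CCC=CC2)cc1`: a six-membered carbon ring that carries a para-chlorophenyl group. And on the right? Two molecules: `Clc1ccc(-c2ccccc2)cc1`, which is two linked benzene rings with the chlorine still in place, and dihydrogen, `[H][H]`.

Now walk around the reactant ring with me, starting at C1. C1 is a methylene carbon, and it carries H1 and another hydrogen. Its two ring neighbours are C8 and C7, each with one hydrogen. C8 is double-bonded to C10, and C7 is double-bonded to C5. C10 carries the para-chlorophenyl group, and C5 carries one hydrogen. C9 completes the circuit: it is bonded to both C10 and C5, and it is the second methylene carbon, with H9 and another hydrogen. You can see that C1 and C9 face each other across the ring, with C8 and C10 on one route between them and C7 and C5 on the other.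

Which bonds change? Two bonds break, H1-C1 and C9-H9, and one bond forms, H1-H9. So H1 and H9 start on different carbons and end bonded to each other, while the other hydrogen on each methylene carbon stays where it is.

What happens inside the ring? C1-C8, C1-C7, C10-C9 and C9-C5 are drawn as single bonds in the reactant, and each gains double-bond character. C8-C10 and C5-C7 are drawn as double bonds in the reactant and as ring bonds of the arene in the product.

What sits at the reacting atoms? On the C9 side, the para-chlorophenyl group stands on C10, directly next to C9. On the C1 side, C1 and its neighbours C8 and C7 carry hydrogens alone.

At B3LYP-D3(BJ)/def2-SVP in the gas phase: electronic energies, counted from the minimum at the reactant end of the path; a bond's progress is the share made of its change in Wiberg bond order between the path's two ends. This step's barrier is 46.0 kcal/mol and its reaction energy -2.9 kcal/mol. At the saddle point H1-H9 measures 1.03 Å (bond order 0.42), H1-C1 measures 1.50 Å (bond order 0.46) and C9-H9 measures 1.50 Å (bond order 0.46). On the mean the three forming and breaking bonds have come 48% of their way at the saddle point; the 45 steps of its class computed alike show a median of 47%, eight of ten between 46% and 48%: this step lies at the upper edge of that span. Halved at the median of their reaction energies, -3.4 kcal/mol, these steps show a median of 46% at the saddle points of the more downhill half and of 48% in the other half: in this class the bonds have come less far at the saddle points of the more downhill steps; this step is of the less downhill half. Three classes computed alike, in the order of their median reaction energies, each with that median and with the median of how far the bonds have come at its saddle points: 1,461 steps of the kind a 1,3-dipolar cycloaddition of a nitrile oxide to an alkene: -34.6 kcal/mol, 26%; 68 steps of the kind a [2+2] cycloaddition of two ketenes to a cyclobutane-1,3-dione: -27.8 kcal/mol, 39%; this step's own class, 45 steps: -3.4 kcal/mol, 47%. At the more reliable ωB97M-V/def2-TZVP the median reaction energy for the 1,3-dipolar cycloaddition of a nitrile oxide to an alkene would be about -45 kcal/mol in place of -34.6 kcal/mol.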